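The bonds to be made and broken, named by their atom labels, are read from the reaction `C[C:9](C)(C)[O:8][CH2:3][NH:1]N>>C[C:9](C)(C)[NH:1]N.[O:8]=[CH2:3]`. Sorted by what happens to the bonds, this step stands with steps that start from one molecule, from two public data sets, recomputed alike, in which likewise a carbon-nitrogen bond forms, a carbon-nitrogen bond breaks, a carbon-oxygen bond breaks and a carbon-oxygen single bond becomes a double bond. Of a structure only the changing bonds, and which of them have an atom in common, decide on membership; 10 non-hydrogen atoms is the largest member's size. C9-N1 has to be made, while C9-O8 and C3-N1 have to be broken. The reactant, `C[C:9](C)(C)[O:8][CH2:3][NH:1]N`, is an open chain with an ether oxygen, O8, between two carbons. On one side of O8 stands C9, the quaternary centre of a tert-butyl group, which bears three methyl groups and no hydrogen. On the other side stands C3, a methylene carbon with two hydrogens, whose remaining bond goes to N1. N1 bears C3, one hydrogen and a terminal amino nitrogen, an unlabelled atom with two hydrogens of its own. At the saddle point, C9, O8, C3 and N1 form a ring of four atoms. Two molecules result. One is tert-butylhydrazine, `C[C:9](C)(C)[NH:1]N`, in which the new C9-N1 bond gives N1 the tert-butyl carbon C9 in place of C3. The second product is formaldehyde, `[CH2:3]=[O:8]`. There C3-O8 rises to a double bond, and O8 bears only C3. Both barriers are electronic energies in the gas phase, counted from the minimum at the reactant end of the path, on geometries from B3LYP-D3(BJ)/def2-SVP. From M06-2X/def2-TZVP to ωB97M-V/def2-TZVP this step's barrier goes from 74.1 kcal/mol to 71.0 kcal/mol: by -3.1 kcal/mol. The 128 steps of its class computed alike show -2.5 kcal/mol in the median for that change, eight of ten between -3.8 kcal/mol and -1.5 kcal/mol: this step lies inside that span. Take the barrier at M06-2X/def2-TZVP of a next step computed alike and add the median of its class; the barrier at ωB97M-V/def2-TZVP should lie within 1.3 kcal/mol of that: it held in eight of ten or more of these steps. Taken as it is, this step's barrier at M06-2X/def2-TZVP misses the one at ωB97M-V/def2-TZVP by 3.1 kcal/mol; the sum with the median, 71.6 kcal/mol, is 0.6 kcal/mol off, within the allowance. This step is one of the 128 steps counted.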